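`CCC(=O)c1ccccc1[C:5]1=[CH:7][C:2](=[O:9])[C:8](=[O:4])[O:6]1>>CCC(=O)c1ccccc1[C:5]([CH:7]=[C:2]=[O:9])=[O:6].[C-:8]#[O+:4]`

`c1ccc([C:5]2=[CH:7][C:2](=[O:9])[C:8](=[O:4])[O:6]2)c(C2OCCO2)c1>>c1ccc([C:5]([CH:7]=[C:2]=[O:9])=[O:6])c(C2OCCO2)c1.[C-:8]#[O+:4]`

Each of the two reactions drawn here, read from left to right, is a loss of carbon monoxide from a furan-2,3-dione to an alpha-oxoketene.

The propanoyl member and the 1,3-dioxolan-2-yl member differ in a single group, the one on the benzene ring carbon ortho to the ring's link to the dione. In the propanoyl member that group is joined through its carbonyl carbon, which also carries an ethyl chain; in the 1,3-dioxolan-2-yl member it is joined through the carbon between the two oxygen atoms of a saturated five-membered ring. Each reactant also holds a five-membered ring, the furan-2,3-dione, built from one oxygen and four carbons. Its ring oxygen is O6; C8 carries the exocyclic oxygen O4, C2 carries O9, C7 carries the one ring hydrogen, and C5 carries the benzene ring, with a double bond between C5 and C7. The changed group stands on neither a reacting atom nor a neighbour of one: between it and C5 lie two benzene ring carbons. In both members two bonds break, O6-C8 and C8-C2, and no new bond forms between atoms that were apart. C8 leaves with O4. C8-O4 rises to the triple bond of carbon monoxide, O6-C5 rises to a double bond, C7-C5 drops to a single bond and C2-C7 rises to a double bond. The products are carbon monoxide and the alpha-oxoketene, in which C5 is a ketone carbon bearing the aryl ring with its ortho group, and C7 links it to the ketene unit ending in C2 and O9.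

Two barriers that lie 1.0 kcal/mol or less apart count as too close to call; the energies at both levels rest on the geometries optimised at B3LYP-D3(BJ)/def2-SVP; the zero of both barriers is the reactant at its lowest located minimum; electronic energy and the gas phase hold for every barrier here. At B3LYP-D3(BJ)/def2-SVP, the propanoyl member has a barrier of 28.1 kcal/mol and the 1,3-dioxolan-2-yl member one of 29.9 kcal/mol; the propanoyl member's is the lower by 1.8 kcal/mol. The propanoyl member's barrier stands at 27.2 kcal/mol and the 1,3-dioxolan-2-yl member's at 29.1 kcal/mol at ωB97M-V/def2-TZVP; between the two lies a gap of 1.9 kcal/mol, the propanoyl member being the lower. Set against B3LYP-D3(BJ)/def2-SVP, ωB97M-V/def2-TZVP moves the propanoyl member's barrier by -0.9 kcal/mol and the 1,3-dioxolan-2-yl member's by -0.8 kcal/mol; with its sign, as the 1,3-dioxolan-2-yl member's barrier less the propanoyl member's, the gap reads +1.8 kcal/mol and then +1.9 kcal/mol: a move of 0.1 kcal/mol. With 345 pairs of 238 reactions of this class counted, a gap moves by 0.5 kcal/mol in the median where a barrier moves by 0.7 kcal/mol (sizes alone), and by 1.9 kcal/mol or less in eight pairs of ten; 196 of the pairs have a gap that is called at B3LYP-D3(BJ)/def2-SVP: at ωB97M-V/def2-TZVP the order is kept in 171 of these, turned round in 2 and too close to call in 23; this pair is one of those counted. When a further pair of the class is taken up, what the gap is at B3LYP-D3(BJ)/def2-SVP serves as the estimate at ωB97M-V/def2-TZVP, and 1.9 kcal/mol is what eight of ten keep within; a barrier by itself moves by 0.7 kcal/mol in the median, more than a gap (0.5 kcal/mol) but less than twice as far; the 1.9 kcal/mol comes from the spread of the gaps' moves and holds nothing of the error of either level. This pair's gap moves by 0.1 kcal/mol, within the 1.9 kcal/mol that eight of ten keep; the pair's order holds: the propanoyl member has the lower barrier at B3LYP-D3(BJ)/def2-SVP and at ωB97M-V/def2-TZVP.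

How often such an estimate holds was counted on some computed cases of the class; for further cases it may hold less often.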